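Here is the problem as it is set. Take the reaction `Nc1c[n:3][cH:4]o1>>Nc1c[nH:3][c-:4][o+]1`, treated at B3LYP/def2-SVP on geometries from B3LYP-D3(BJ)/def2-SVP, in the gas phase. What is the barrier, as electronic energy counted from the minimum at the reactant end of the path? And what is the length of each forming or breaking bond at the transition state?

Start with the structures. You see a five-membered ring holding an oxygen and a nitrogen, with an amino group on a remote ring carbon. H4 sits on C4, the carbon between the ring oxygen and N3. The bond C4-H4 breaks and the bond N3-H4 forms, while the ring stays closed. What kind of transition state does that make? The reacting atoms form a ring of three atoms.

What would you expect from the structures alone? The forecaster reasoned that a hydrogen crossing a tight three-centre arrangement, with the ring giving up stabilisation on the way to a carbene-type product, should face a very high barrier. The forecaster also expected the hydrogen to bridge roughly midway, both partial bonds stretched, the one to carbon slightly the shorter.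

Now the energy at this level: the blind forecast of 68.0 kcal/mol for the barrier in electronic energy above the minimum at the reactant end of the path at B3LYP/def2-SVP//B3LYP-D3(BJ)/def2-SVP in the gas phase came out 2.7 kcal/mol too low. On the forming bond, the blind forecast of 1.34 Å for N3-H4 at the transition state came out 0.09 Å too long, which counts as a hit. On the breaking bond, the forecast of 1.32 Å for C4-H4 came out 0.01 Å too short, which counts as a hit. How do the bond orders look? At this level, the Wiberg bond order (IAO basis) of N3-H4 at the transition state, 0.43, and that of C4-H4, 0.44, are about the same.

To sum up, the barrier is 70.7 kcal/mol in electronic energy, counted from the reactant, at B3LYP/def2-SVP in the gas phase. At the saddle point N3-H4 is 1.25 Å and C4-H4 is 1.33 Å. The guess that the partial bond to carbon would be the shorter did not hold.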